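`FC(F)(F)OC[C@@:7]1([Cl:9])[N:2]=[N:5]1>>FC(F)(F)OC[C:7][Cl:9].[N:2]#[N:5]`

`FC(F)(F)C[C@@:7]1([Cl:9])[N:2]=[N:5]1>>FC(F)(F)C[C:7][Cl:9].[N:2]#[N:5]`

The two reactions drawn here belong to one class: read from left to right, each is a loss of dinitrogen from a diazirine to a carbene.

The one change between the two structures is a single oxygen atom. In the trifluoromethoxy member, a trifluoromethoxy group stands on the methylene carbon of the side chain, joined to it through that oxygen. In the trifluoromethyl member, a trifluoromethyl group stands on the methylene carbon, joined to it through the group's own carbon. The rest of the drawing is the same in both. Each starting molecule has a three-membered ring made of C7, N2 and N5, with a double bond between the two nitrogens. C7 also carries Cl9 and the methylene carbon. In both reactions C7-N2 and C7-N5 break, so two bonds break and none forms, and N2-N5 rises to a triple bond. The changed group stands on no reacting atom: its methylene carbon is the neighbour of C7, and this carbon keeps all its drawn bonds. Each reaction gives two products. One is dinitrogen, made of N2 and N5. The other is a carbene, in which C7 holds two bonds, one to Cl9 and one to the methylene carbon with its group.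

Either member's barrier starts from the reactant at its lowest located minimum; the barriers are told in electronic energy, in the gas phase; one set of geometries, from B3LYP-D3(BJ)/def2-SVP, serves both levels; a gap is called only where it is larger than 1.0 kcal/mol.

For the trifluoromethoxy member the barrier at B3LYP-D3(BJ)/def2-SVP is 31.8 kcal/mol, for the trifluoromethyl member it is 34.8 kcal/mol; between the two lies a gap of 3.0 kcal/mol, the trifluoromethoxy member being the lower.

The trifluoromethoxy member comes to a barrier of 31.4 kcal/mol at ωB97M-V/def2-TZVP, the trifluoromethyl member to one of 35.5 kcal/mol: the two lie 4.1 kcal/mol apart, and the trifluoromethoxy member has the lower barrier.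

From B3LYP-D3(BJ)/def2-SVP to ωB97M-V/def2-TZVP the trifluoromethoxy member's barrier moves by -0.4 kcal/mol and the trifluoromethyl member's by +0.7 kcal/mol; with its sign, as the trifluoromethyl member's barrier less the trifluoromethoxy member's, the gap reads +3.0 kcal/mol and then +4.1 kcal/mol: a move of 1.1 kcal/mol.

For the 102 pairs counted in this class, which 78 reactions make up, a gap moves by 0.6 kcal/mol in the median where a barrier moves by 0.6 kcal/mol (sizes alone), and by 1.2 kcal/mol or less in eight pairs of ten; 60 of the pairs have a gap that is called at B3LYP-D3(BJ)/def2-SVP: at ωB97M-V/def2-TZVP the order is kept in 58 of these, turned round in none and too close to call in 2; this pair is among those counted.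

For a further pair of this class, take the gap at B3LYP-D3(BJ)/def2-SVP as the estimate of the gap at ωB97M-V/def2-TZVP, usually to within 1.2 kcal/mol; a single barrier moves no further here than a gap: 0.6 kcal/mol in the median against 0.6 kcal/mol; the 1.2 kcal/mol comes from the spread of the gaps' moves and holds nothing of the error of either level.

This pair's gap moves by 1.1 kcal/mol, within the 1.2 kcal/mol that eight of ten keep; and the order stands: the lower barrier is the trifluoromethoxy member's at B3LYP-D3(BJ)/def2-SVP and at ωB97M-V/def2-TZVP.

How often such an estimate holds was counted on some computed cases of the class; for further cases it may hold less often.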